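What the forecaster had in hand was a pair of drawn structures and a list of bonds. The reactant `CC1=NNC(=O)NC1`, with labels `C[C:6]1=[N:8]N[C:4](=O)[NH:2]C1`, is a six-membered ring that holds three nitrogen atoms, a carbonyl carbon C4, a methylene group and the methyl-bearing carbon C6, which is drawn with a double bond to N8. The product `CC1(N2NC2=O)CN1`, with labels `C[C:6]1([N:8]2N[C:4]2=O)C[NH:2]1`, holds two three-membered rings joined through C6 and N8. One ring is made of C6, the methylene carbon and N2. The other is made of N8, its neighbouring nitrogen and the carbonyl carbon C4. To get from one drawing to the other, N2-C6 forms, C4-N8 forms, and N2-C4 breaks, while C6-N8 drops to a single bond. The four reacting atoms N2, C4, N8 and C6 make up a ring of four atoms at the transition state.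

From these drawings alone the forecaster reasoned toward a costly step. The conjugation of N2 with the carbonyl group and the double bond at C6 would both be given up, and two small rings would have to be built, one of them with two adjacent nitrogen atoms and a carbonyl carbon inside it. The methyl group on C6 was expected to help the developing quaternary centre somewhat, though not enough to offset the rest. The barrier was therefore expected to be very high. The forecaster also expected the product to lie well above the reactant, and argued from this that the transition state should come late, looking like the product, with both new bonds already fairly short. Of the two forming bonds, the closure of the carbonyl carbon onto the ring nitrogen was expected to be the more advanced, on the argument that the carbonyl carbon is electrophilic and that the nitrogen is already near it in the ring. The bond from the ureido nitrogen to the quaternary carbon, reaching across the ring, was expected to be somewhat longer at the saddle point.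

The geometry and the bond orders come from B3LYP-D3(BJ)/def2-SVP in the gas phase. What does the saddle point look like at this level? It shows N2-C6 at 1.52 Å and C4-N8 at 1.75 Å and N2-C4 at 1.71 Å at the transition state. For reference, the calculation gives an N2-C6 distance of 1.45 Å at the product end of the path and a C4-N8 distance of 1.38 Å, and the bond that is given up starts from an N2-C4 distance of 1.37 Å at the reactant end of the path. The bond orders address the same question from another side: the Wiberg bond order (IAO basis) of C4-N8 at the transition state, 0.48, is smaller than that of N2-C6, 0.79. Expressed as progress, N2-C6 has come 81% of the way from its reactant to its product Wiberg bond order at the transition state, whereas C4-N8 has come 46% of the way from its reactant to its product Wiberg bond order and N2-C4 has come 49% of the way from its reactant to its product Wiberg bond order. The guess that C4-N8 would be the more advanced forming bond, and N2-C6 the longer, does not hold. For the pair of bonds at the carbonyl carbon, along the path N2-C4 and C4-N8 change together, and for the path as a whole, the path runs in one stage. The former double bond appears as C6-N8 with a Wiberg bond order (IAO basis) of 1.07 at the transition state. Averaging over the bonds that are made and unmade gives a mean progress of 59% over the three forming and breaking bonds (by Wiberg bond order).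

The charges show where electron density has gone by the saddle point. On the nitrogen of the former double bond the calculation gives an IAO charge of -0.19 e on N8 at the reactant end of the path and an IAO charge of -0.42 e on N8 at the transition state. Its carbon partner carries an IAO charge of 0.12 e on C6 at the reactant end of the path and an IAO charge of 0.25 e on C6 at the transition state.

The energies are single points at B3LYP/def2-SVP on those geometries, in the gas phase, and they are what this model gives. The climb comes out as a barrier of 107.7 kcal/mol in electronic energy above the minimum at the reactant end of the path at B3LYP/def2-SVP//B3LYP-D3(BJ)/def2-SVP in the gas phase, and the step ends with a reaction energy of 76.0 kcal/mol in electronic energy between the minima at the two ends of the path at B3LYP/def2-SVP//B3LYP-D3(BJ)/def2-SVP in the gas phase.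

The guesses can now be taken one at a time. On the energy, the blind forecast of 68.0 kcal/mol for the barrier in electronic energy above the minimum at the reactant end of the path at B3LYP/def2-SVP//B3LYP-D3(BJ)/def2-SVP in the gas phase came out 39.7 kcal/mol too low. On the place of the saddle point along the path, the blind forecast that the transition state would be late does not hold: the transition state is central. For the bond to the quaternary carbon, the blind forecast of 1.95 Å for N2-C6 at the transition state came out 0.43 Å too long. For the closure at the carbonyl carbon, the forecast of 1.85 Å for C4-N8 came out 0.10 Å too long, which counts as a hit. On the same geometries the more reliable ωB97M-V/def2-TZVP gives this step a barrier of 99.8 kcal/mol and a reaction energy of +69.4 kcal/mol.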